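Let us put the drawing on the board: `CC(C)(C)O[C:5](=[CH2:6])[CH2:9][O:8][S@:3](C)=O>>CC(C)(C)O[C:5]([CH2:6][S@@:3](C)(=O)=[O:8])=[CH2:9]`. On the left, C5 carries the tert-butoxy group and has two carbon neighbours: the methylene end C6, double-bonded to it, and C9, a methylene group bonded to O8. O8 is bonded to S3, and S3 carries a methyl group and one oxo oxygen. On the right, S3 is bonded to C6 and carries O8 as a further oxo oxygen, while C9 is now the methylene end. So C6-S3 forms and C9-O8 breaks. In the drawing, C5-C9 rises to a double bond, C6-C5 drops to a single bond and O8-S3 rises to a double bond. The tert-butoxy group stays on C5 on both sides of the arrow, and the methyl group stays on S3.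

As drawn, from left to right, this step is a [2,3] rearrangement of an allyl sulfinate to an allyl sulfone.

At the saddle point the reacting atoms C5, C6, S3, O8 and C9 form a ring of five atoms. We have that saddle point and the minima on both sides as optimised structures from B3LYP-D3(BJ)/def2-SVP in the gas phase, and the other levels on our list are single points on those same structures. How high is the barrier at each level? What is the reaction energy at each, and on which side of zero does it fall? How far does each level stand from the level of the geometry?

We begin where the structures were made. Energies are given in electronic energy at B3LYP-D3(BJ)/def2-SVP in the gas phase, unless something else is named, and a barrier is counted from the reactant at its lowest located minimum. For the climb from `C=C(CO[S@](C)=O)OC(C)(C)C` to the saddle point, the calculation gives a 42.4 kcal/mol barrier in electronic energy above the reactant at its lowest located minimum at B3LYP-D3(BJ)/def2-SVP in the gas phase. Between `C=C(CO[S@](C)=O)OC(C)(C)C` and `C=C(CS(C)(=O)=O)OC(C)(C)C` lies a reaction energy of 4.6 kcal/mol in electronic energy between the separate, relaxed molecules of the two sides at B3LYP-D3(BJ)/def2-SVP in the gas phase.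

Now we hold the structures fixed and change only the basis set, to B3LYP-D3(BJ)/def2-TZVP. The saddle point now carries a 33.7 kcal/mol barrier in electronic energy above the reactant at its lowest located minimum at B3LYP-D3(BJ)/def2-TZVP//B3LYP-D3(BJ)/def2-SVP in the gas phase. For the two sides we write down a reaction energy of -11.1 kcal/mol in electronic energy between the separate, relaxed molecules of the two sides at B3LYP-D3(BJ)/def2-TZVP//B3LYP-D3(BJ)/def2-SVP in the gas phase. Going from B3LYP-D3(BJ)/def2-SVP to B3LYP-D3(BJ)/def2-TZVP//B3LYP-D3(BJ)/def2-SVP, in electronic energy in the gas phase, lowers the barrier, counted from the reactant at its lowest located minimum, by 8.7 kcal/mol.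

The remaining entry on our list changes functional and basis set at once: M06-2X/6-31G(d). For the same saddle point the calculation returns a 50.4 kcal/mol barrier in electronic energy above the reactant at its lowest located minimum at M06-2X/6-31G(d)//B3LYP-D3(BJ)/def2-SVP in the gas phase. Between the two sides stands a reaction energy of 0.9 kcal/mol in electronic energy between the separate, relaxed molecules of the two sides at M06-2X/6-31G(d)//B3LYP-D3(BJ)/def2-SVP in the gas phase. Going from B3LYP-D3(BJ)/def2-SVP to M06-2X/6-31G(d)//B3LYP-D3(BJ)/def2-SVP, in electronic energy in the gas phase, raises the barrier, counted from the reactant at its lowest located minimum, by 8.0 kcal/mol.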